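Question: for the addition of `CN(C)C` to `[H]/N=C/O` giving `CNC(O)N(C)C`, what would a reader of the structures alone forecast for the barrier and the transition state, and what does the calculation give?

The forecaster reasoned that a tertiary amine with no hydrogen on nitrogen could finish as a dimethylamino group only if one methyl group changed nitrogens in the same step. It pictured the four reacting atoms closing a small ring. The forecaster argued that the imine nitrogen would have to reach the methyl carbon from a direction away from the ideal backside line. It also reasoned that the lone pair of the amine nitrogen would have to reach the imine carbon while that nitrogen still carried the migrating methyl group. In the forecaster's view the hydroxyl group should make the imine carbon a poorer acceptor, and the imine nitrogen should be a weak nucleophile toward a saturated carbon. From these points the forecaster concluded that the barrier should lie above that of an ordinary polar addition. The forecaster thought that trading a pi bond and a sigma bond for two sigma bonds should leave the product somewhat more stable than the reactants. It inferred that the transition state should therefore be central, with the forming and the breaking bond both stretched and both partial.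

The drawn structures fix the bookkeeping. In the labelled reaction `[H]/[N:1]=[CH:5]/O.C[N:3](C)[CH3:7]>>C[N:3](C)[CH:5](O)[NH:1][CH3:7]`, N3-C5 forms, C7-N1 forms and C7-N3 breaks, and the atoms N3, C5, N1 and C7 make a ring of four atoms at the saddle point.

The geometry comes next. The saddle point shows 1.52 Å for N3-C5 and 2.25 Å for C7-N1 and 2.07 Å for C7-N3 at the transition state. On the two bonds to the methyl carbon: C7-N3 at the transition state, 2.07 Å, is shorter than C7-N1, 2.25 Å.

For the electronic side of the same picture, the charges are IAO charges and the bond orders are of Wiberg's kind, in the IAO basis, at B3LYP-D3(BJ)/def2-SVP on the data set's geometries. The calculation gives a bond order of 0.85 for N3-C5 at the transition state, a bond order of 0.47 for C7-N1 and a bond order of 0.45 for C7-N3. The imine bond shows a bond order of 1.17 for C5-N1. On the share of change of each bond: N3-C5 has made 89% of its change in bond order, C7-N1 has made 45% of its change in bond order, and C7-N3 has made 57% of its change in bond order. On the two forming bonds: at the transition state, N3-C5 is further along than C7-N1. For the whole set, on average the three forming and breaking bonds stand at 64% of their change in bond order at the transition state. The charges the calculation gives are 0.28 e on C5, -0.64 e on N1 and -0.29 e on C7.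

Now the energies. Throughout this answer, energies are given in electronic energy at B3LYP-D3/TZVP in the gas phase, unless something else is named, and a barrier is counted from the separate reactants, each as the data set optimised it on its own. The RGD1 data set reports no path followed from this saddle point at a DFT level; it assigned the saddle point to this reaction with a trained classifier; the energies, at B3LYP-D3/TZVP, are the set's own, and the bond orders and charges are ours, at B3LYP-D3(BJ)/def2-SVP on the set's geometries. For the forward direction the calculation gives a 68.3 kcal/mol barrier in electronic energy at B3LYP-D3/TZVP in the gas phase (above the separate reactants, each as the data set optimised it on its own). Between the two sides it gives a -11.3 kcal/mol reaction energy in electronic energy at B3LYP-D3/TZVP in the gas phase (between the molecules of the two sides, each as the data set optimised it on its own). For the way back it gives a 79.6 kcal/mol reverse barrier in electronic energy at B3LYP-D3/TZVP in the gas phase (above the product as the data set optimised it on its own).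

The verdicts are taken item by item. On the height of the barrier: the blind forecast of 42.0 kcal/mol for the barrier in electronic energy at B3LYP-D3/TZVP in the gas phase (above the separate reactants, each as the data set optimised it on its own) was 26.3 kcal/mol too low. On the position of the saddle point: the blind forecast that the transition state would be central does not hold: the transition state is late. On the forming bond between the amine nitrogen and the imine carbon: the blind forecast of 1.95 Å for N3-C5 at the transition state was 0.43 Å too long. On the breaking bond to the methyl carbon: the forecast of 2.10 Å for C7-N3 was 0.03 Å too long, which counts as a hit.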